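Let us begin with what the forecaster has on the board: the two structures and the list of bonds that change. It has no energy, no distance and no charge from the calculation. We write the step out in full: `C[S@@:9]([CH2:6][C:1](C1CC1)=[CH2:2])=[O:4]>>C[S:9][O:4][CH2:2][C:1](C1CC1)=[CH2:6]`. As drawn, from left to right, this step is a [2,3]-sigmatropic rearrangement of an allylic sulfoxide or selenoxide (the Mislow-Evans type).

Let us read the drawing slowly. S9 carries a methyl group, the oxygen O4 and the methylene carbon C6. C6 is joined to C1, C1 bears the cyclopropyl ring, and C1 is double-bonded to the terminal carbon C2. On the right of the arrow, C2-O4 is a new bond and C6-S9 is lost. C1-C6 rises to a double bond, while C2-C1 drops to a single bond, and S9-O4 drops to a single bond as well. S9 keeps its methyl group and O4, and O4 now links S9 to C2. The cyclopropyl ring stays on C1 throughout.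

The forecaster reasoned that the reactant should be the more stable end of the step. It argued that the sulfur-oxygen double bond would be worth more than the sulfur-oxygen single bond and the carbon-oxygen single bond on the other side, but this tally is mistaken: the double bond alone is worth less than those two together, and the carbon-sulfur bond that breaks must be counted with it. The forecaster reasoned that an uphill step would push the transition state toward the product side. From that it expected the carbon-sulfur bond to be well broken and the carbon-oxygen bond to be already fairly short. The forecaster concluded that the transition state would be late. The forecaster thought the barrier would come from the partial loss of the sulfur-oxygen double bond, only partly repaid by the incipient carbon-oxygen bond.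

Now we turn to the calculation. How high is the climb? Unless something else is named, barriers are counted from the minimum at the reactant end of the path and given in electronic energy, in the gas phase, at ωB97M-V/def2-TZVP//B3LYP-D3(BJ)/def2-SVP. In the calculation, one set of structures, the saddle point and the minima on both sides as optimised at B3LYP-D3(BJ)/def2-SVP, gives a barrier in electronic energy above the minimum at the reactant end of the path in the gas phase of 14.2 kcal/mol at B3LYP-D3(BJ)/def2-SVP, 16.7 kcal/mol at B3LYP/6-31G(d), 22.2 kcal/mol at M06-2X/6-311+G(d,p), 28.2 kcal/mol at ωB97X-D/def2-TZVP and 27.9 kcal/mol at ωB97M-V/def2-TZVP. The blind forecast of 24.0 kcal/mol for the barrier in electronic energy above the minimum at the reactant end of the path at ωB97M-V/def2-TZVP//B3LYP-D3(BJ)/def2-SVP in the gas phase was 3.9 kcal/mol too low. Next to that climb stands a 2.0 kcal/mol reaction energy between the minima at the two ends of the path, in electronic energy at ωB97M-V/def2-TZVP//B3LYP-D3(BJ)/def2-SVP in the gas phase.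

What does a surrounding medium do to the climb? Going from the gas phase to a conductor-like polarizable continuum model of acetonitrile at B3LYP-D3(BJ)/def2-SVP, in electronic energy, raises the barrier, counted from the reactant at its lowest located minimum, by 2.3 kcal/mol. Going from the gas phase to a conductor-like polarizable continuum model of toluene at B3LYP-D3(BJ)/def2-SVP, in electronic energy, raises the barrier, counted from the reactant at its lowest located minimum, by 1.2 kcal/mol.

Let us go back to the molecule and its path. The path has a single stage. The reacting atoms S9, C6, C1, C2 and O4 form a ring of five atoms at the transition state. Which distances do we write beside that ring? The bond that breaks starts from a C6-S9 distance of 1.88 Å at the reactant end of the path, and the optimised saddle structure has a C6-S9 distance of 2.50 Å at the transition state. The forecast of 2.35 Å for C6-S9 was 0.15 Å too short, which counts as a hit. The new bond ends at a C2-O4 distance of 1.43 Å at the product end of the path, and the same saddle structure has a C2-O4 distance of 2.10 Å at the transition state. The forecast of 2.05 Å for C2-O4 was 0.05 Å too short, which counts as a hit.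

How far have the bonds come at this point? The charges are IAO charges and the bond orders are of Wiberg's kind, in the IAO basis, at B3LYP-D3(BJ)/def2-SVP. The two bonds in question appear as C2-O4 with a bond order of 0.35 at the transition state and C6-S9 with a bond order of 0.34. Along the carbon chain and at the sulfur we write down C1-C6 with a bond order of 1.44, C2-C1 with a bond order of 1.44 and S9-O4 with a bond order of 1.16. Sulfur gives us S9 with a charge of 1.03 e at the reactant end of the path beside S9 with a charge of 0.66 e at the transition state. Oxygen gives us O4 with a charge of -0.87 e at the reactant end of the path beside O4 with a charge of -0.69 e at the transition state. C2-O4 stands at 36% of its change in bond order, and C6-S9 stands at 59% of its change in bond order. On average the two forming and breaking bonds stand at 47% of their change in bond order. At the transition state, C2-O4 is less advanced than C6-S9. The blind forecast that the transition state would be late does not hold: this is a central transition state.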